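How high is the barrier to opening this four-membered ring, and how far does that number differ from one level of theory to another?

Let's begin with the drawing, because it already tells us a good deal: `O=[C:1]1[CH:9]=[CH:5][C@H:4]1c1cccnc1>>O=[C:1]=[CH:9]/[CH:5]=[CH:4]/c1cccnc1`. On the left, C1 carries the carbonyl oxygen and C4 carries one hydrogen and the pyridine ring. C4 is the ring atom bonded to C1, and that is the link to watch. C5 and C9 each carry one hydrogen, and the double bond of the four-membered ring runs between them. The ring is made of C1, C9, C5 and C4.

Now compare the two sides. The one bond that breaks is C1-C4. On the right, C1-C9 rises to a double bond, C5-C4 rises to a double bond, and C9-C5 drops to a single bond. The pyridine ring stays on C4 on both sides.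

As drawn, from left to right, this step is an electrocyclic ring opening of a cyclobutenone to a vinylketene.

That leaves two open questions. How high does the saddle point lie above the reactant, and where does the product lie relative to the reactant? The saddle point and the minima on both sides were optimised at B3LYP-D3(BJ)/def2-SVP, and each further level is a single point on those geometries. To fix our terms: the level here is B3LYP-D3(BJ)/def2-SVP in the gas phase and the kind of energy electronic energy, save where another is named; a barrier is measured from the reactant at its lowest located minimum.

For the climb to the saddle point, the calculation finds an 18.7 kcal/mol barrier in electronic energy above the reactant at its lowest located minimum at B3LYP-D3(BJ)/def2-SVP in the gas phase. The two ends of the step are separated by a reaction energy of -10.8 kcal/mol in electronic energy between the reactant and the product, each at its lowest located minimum at B3LYP-D3(BJ)/def2-SVP in the gas phase.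

Let's take the other levels one at a time, beginning with the name closest to the one we started from. B3LYP/def2-SVP yields an 18.5 kcal/mol barrier in electronic energy above the reactant at its lowest located minimum at B3LYP/def2-SVP//B3LYP-D3(BJ)/def2-SVP in the gas phase. For the ends of the step, it yields a reaction energy of -12.0 kcal/mol in electronic energy between the reactant and the product, each at its lowest located minimum at B3LYP/def2-SVP//B3LYP-D3(BJ)/def2-SVP in the gas phase. Set against the starting level, going from B3LYP-D3(BJ)/def2-SVP to B3LYP/def2-SVP//B3LYP-D3(BJ)/def2-SVP, in electronic energy in the gas phase, moves the barrier, counted from the reactant at its lowest located minimum, by 0.2 kcal/mol, which counts as about the same.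

Next comes another functional on the same basis set, and here the calculation has a 21.5 kcal/mol barrier in electronic energy above the reactant at its lowest located minimum at PBE0-D3(BJ)/def2-SVP//B3LYP-D3(BJ)/def2-SVP in the gas phase. For the ends of the step, it has a reaction energy of -6.2 kcal/mol in electronic energy between the reactant and the product, each at its lowest located minimum at PBE0-D3(BJ)/def2-SVP//B3LYP-D3(BJ)/def2-SVP in the gas phase. Set beside the starting level, going from B3LYP-D3(BJ)/def2-SVP to PBE0-D3(BJ)/def2-SVP//B3LYP-D3(BJ)/def2-SVP, in electronic energy in the gas phase, raises the barrier, counted from the reactant at its lowest located minimum, by 2.8 kcal/mol.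

The last level has a new functional and a new basis set in its name, and it comes to a 23.4 kcal/mol barrier in electronic energy above the reactant at its lowest located minimum at ωB97M-V/def2-TZVP//B3LYP-D3(BJ)/def2-SVP in the gas phase. The ends of the step are separated by a reaction energy of -6.0 kcal/mol in electronic energy between the reactant and the product, each at its lowest located minimum at ωB97M-V/def2-TZVP//B3LYP-D3(BJ)/def2-SVP in the gas phase. Finally, going from B3LYP-D3(BJ)/def2-SVP to ωB97M-V/def2-TZVP//B3LYP-D3(BJ)/def2-SVP, in electronic energy in the gas phase, raises the barrier, counted from the reactant at its lowest located minimum, by 4.7 kcal/mol.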